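Student: For `CCC(=O)[N-:9][N+:5](C)=[CH2:7].NC(=O)[CH:1]=[CH2:2]>>CCC(=O)[N:9]1[N:5](C)[CH2:7][C@@H:1](C(N)=O)[CH2:2]1`, what number do I quote as "the barrier"?

Tutor: Start with the bonds. C7-C1 and N9-C2 are the two new bonds, and neither exists in the starting molecules. C7-N5 drops to a single bond, and C1-C2 drops to a single bond. In `[CH2:7]=[N+:5](C)[N-:9]C(=O)CC`, N9 carries the negative formal charge and N5 the positive one, while in `[CH2:2]=[CH:1]C(N)=O` the carbamoyl group stands on C1. The product `CCC(=O)N1C[C@H](C(N)=O)CN1C` contains a five-membered ring. The step drawn here, read from left to right, is a 1,3-dipolar cycloaddition of an azomethine imine to an alkene.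

The transition state we are talking about is the exo one, with the carbamoyl C=O s-trans to the C1-C2 double bond: one saddle point on one path. Still, several numbers belong to it, so let us ask three things. How high does it stand? Counted from what? And what becomes of the number when the same geometries are treated at another level?

Unless something else is named, an energy here is an electronic energy at ωB97M-V/def2-TZVP on geometries from B3LYP-D3(BJ)/def2-SVP in the gas phase and a barrier is counted from the separated molecules. For this saddle point the calculation gives a barrier of 8.4 kcal/mol in electronic energy above the separated molecules at ωB97M-V/def2-TZVP//B3LYP-D3(BJ)/def2-SVP in the gas phase.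

Now the starting point. The two partners can also be counted as a pair: at the reactant end of the path they form a complex, a minimum of its own. From that minimum the same saddle point has a barrier of 12.4 kcal/mol in electronic energy above the complex of the two partners at ωB97M-V/def2-TZVP//B3LYP-D3(BJ)/def2-SVP in the gas phase.

The two zeros can also be set side by side with the energies of the optimisation itself. Counted from the complex of the two partners the barrier in electronic energy at B3LYP-D3(BJ)/def2-SVP in the gas phase is 6.8 kcal/mol higher than counted from the separated molecules. One caution: in a basis of this size each partner borrows the other's basis functions once the two are close, which lowers the complex and the transition state by a few kcal/mol against the separated molecules (basis-set superposition).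

Now for the level of theory. Keep every structure exactly where it is, and change only the way its energy is evaluated. The barrier in electronic energy above the separated molecules in the gas phase, always with the saddle point and the minima on both sides as optimised at B3LYP-D3(BJ)/def2-SVP, comes to 3.6 kcal/mol at B3LYP-D3(BJ)/def2-SVP, 13.5 kcal/mol at B3LYP/6-31G(d), 3.5 kcal/mol at B3LYP-D3(BJ)/6-31G(d), 5.1 kcal/mol at PBE0-D3(BJ)/def2-TZVP and 8.4 kcal/mol at ωB97M-V/def2-TZVP.

Each of these can also be set against the level that produced the geometries. In the first case, going from B3LYP-D3(BJ)/def2-SVP to B3LYP/6-31G(d)//B3LYP-D3(BJ)/def2-SVP, in electronic energy in the gas phase, raises the barrier, counted from the separated molecules, by 9.9 kcal/mol. Restoring the dispersion term on that same basis set is the next case: going from B3LYP-D3(BJ)/def2-SVP to B3LYP-D3(BJ)/6-31G(d)//B3LYP-D3(BJ)/def2-SVP, in electronic energy in the gas phase, moves the barrier, counted from the separated molecules, by 0.1 kcal/mol: the two values count as about the same. For the hybrid functional with the triple-zeta basis set, going from B3LYP-D3(BJ)/def2-SVP to PBE0-D3(BJ)/def2-TZVP//B3LYP-D3(BJ)/def2-SVP, in electronic energy in the gas phase, raises the barrier, counted from the separated molecules, by 1.5 kcal/mol.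

That leaves the place where the step leads, the ring.

The step shows a -40.1 kcal/mol reaction energy in electronic energy between the minima at the two ends of the path at B3LYP-D3(BJ)/def2-SVP in the gas phase.

The step has a -44.6 kcal/mol reaction energy in electronic energy between the minima at the two ends of the path at ωB97M-V/def2-TZVP//B3LYP-D3(BJ)/def2-SVP in the gas phase.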